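`COC[CH2:2][C:7][O:5]C`

The bond to be made is H2-C7 and the bond to be broken is H2-C2, in the step `COC[CH2:2][C:7][O:5]C>>COC/[CH:2]=[CH:7]/[O:5]C`. As drawn, from left to right, this step is a 1,2-shift of hydrogen in a singlet carbene. The reactant `C[O:5][C:7][CH2:2]COC` is an open-chain carbene: C7 carries two substituents and no hydrogen, namely the methoxy oxygen O5 and the methylene carbon C2. C2 in turn bears H2, one further hydrogen and a methoxymethyl group. H2 passes from C2 to the neighbouring carbon C7, and C2-C7 rises to a double bond. The product `C[O:5]/[CH:7]=[CH:2]/COC` is an open-chain alkene with one hydrogen on each alkene carbon: C7 holds the former H2 and O5, while C2 holds its remaining hydrogen and the methoxymethyl group. As drawn, the methoxy group on C7 and the methoxymethyl group on C2 lie trans across C2-C7. By reaction energy is meant the difference between the reactant and the product, each at its lowest located minimum; the geometries come from B3LYP-D3(BJ)/def2-SVP and stay the same at both levels; electronic energies in the gas phase are used throughout. From B3LYP-D3(BJ)/def2-SVP to ωB97M-V/def2-TZVP this step's reaction energy goes from -49.6 kcal/mol to -46.9 kcal/mol, a shift of +2.7 kcal/mol. Among the 117 steps counted for this class, the median shift is +3.7 kcal/mol, with eight of ten between +2.6 kcal/mol and +5.4 kcal/mol; among those counted, this step lies inside that span. On a further step of the class, the estimate of the reaction energy at ωB97M-V/def2-TZVP is the value at B3LYP-D3(BJ)/def2-SVP plus 3.7 kcal/mol, usually to within 1.7 kcal/mol, that span's farthest reach from its median; what the margin covers is the shift's spread among the counted steps, not the error of either level. This step by the rule: -49.6 kcal/mol plus 3.7 kcal/mol comes to -45.9 kcal/mol; at ωB97M-V/def2-TZVP the calculation gives -46.9 kcal/mol, 1.0 kcal/mol away, inside the margin.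

How often such an estimate holds was counted on some computed cases of the class; for further cases it may hold less often.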